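Start with what sits on the reacting atoms in `C[Si-:1](C)[S@H+:8]CCc1ccc(Br)cc1>>C[SiH:1](C)[S:8]CCc1ccc(Br)cc1`. Si1 bears two methyl groups and S8, and no other group. S8 bears Si1, the hydrogen H8 and a two-carbon chain. The carbon bonded to S8 is a methylene, and so is the next one along the chain; beyond them stands a benzene ring with a bromine para to the chain. The step drawn here, read from left to right, is a shift of a hydrogen from sulfur to silicon in the Lewis adduct of a silylene with a single thiol molecule, the second half of the insertion into the S-H bond, computed in the gas phase. What do you read off the formal charges? In the reactant Si1 carries a negative charge and S8 a positive one, and a single bond joins the two atoms. How many bonds does each of them have there? Three at Si1 and three at S8. Which bonds change, then? Si1-H8 forms and S8-H8 breaks, in the same step. What is new in the product? Si1 now bears the former H8 as its fourth substituent, S8 has two bonds, to Si1 and to the chain, and neither atom carries a formal charge. On geometries from B3LYP-D3(BJ)/def2-SVP throughout: electronic energies in the gas phase, with barriers from the reactant at its lowest located minimum. The barrier of this step: 9.2 kcal/mol at B3LYP-D3(BJ)/def2-SVP; 13.7 kcal/mol at ωB97M-V/def2-TZVP; the move, +4.5 kcal/mol. The moves of 141 steps computed alike in its class have the median +3.7 kcal/mol; between +2.9 kcal/mol and +4.8 kcal/mol fall eight of ten moves: this step lies inside that span. For a next step of this class computed alike, add the class's median to its barrier at B3LYP-D3(BJ)/def2-SVP and allow 1.1 kcal/mol either way for the barrier at ωB97M-V/def2-TZVP: eight of ten or more of the steps counted came within the allowance. Before anything is added, this step's two barriers stand 4.5 kcal/mol apart; the sum comes to 12.9 kcal/mol with the median, 0.8 kcal/mol away: within the allowance. The 141 steps counted include this step.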